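The groups can be read off the structures as drawn: `C[c:1]1[n:10][cH:4][cH:5][n:11][n:2]1.O=[N+]([O-])/[CH:3]=[CH:7]/C(F)(F)F>>C[C@@:1]12[N:10]=[CH:4][C@@H:5]([N:11]=[N:2]1)[C@H:7](C(F)(F)F)[C@H:3]2[N+](=O)[O-]`.

The step drawn here, read from left to right, is a Diels-Alder reaction of an azine with an alkene.

Which groups sit on the reacting carbons? The azine `C[c:1]1[n:10][cH:4][cH:5][n:11][n:2]1` carries one substituent, a methyl group, and it stands on C1. C1 has two ring nitrogens as its neighbours, N2 and N10. C5 bears one hydrogen and has N11 and C4 as its ring neighbours. C4 also bears one hydrogen. The alkene `O=[N+]([O-])/[CH:3]=[CH:7]/C(F)(F)F` has a nitro group on C3 and a trifluoromethyl group on C7. Each of these two carbons also bears one hydrogen, and the double bond between them is drawn with the two groups trans.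

How is the azine built? It is a six-membered ring of three carbons and three nitrogens. Two of the nitrogens are neighbours, and the third stands alone between two carbons. In labels, the ring runs C1, N10, C4, C5, N11, N2 and back to C1. Thus C1 and C5 stand across the ring from each other, linked by two routes of two atoms each: one through N10 and C4, the other through N2 and N11.

Which bonds form? There are two. C1-C3 forms, and it joins the carbon with the methyl group to the carbon with the nitro group. C5-C7 forms, and it joins the ring carbon with the hydrogen to the carbon with the trifluoromethyl group. No atom loses a neighbour: the six ring bonds of the azine all remain, and the two alkene carbons stay joined.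

What becomes of the bonds already there? C3-C7 drops to a single bond. Within the ring, C1-N2 drops to a single bond, and so do C1-N10, C4-C5 and N11-C5. N2-N11 rises to a double bond. N10-C4 rises to a double bond.

What does the product look like? It is `C[C@@:1]12[N:10]=[CH:4][C@@H:5]([N:11]=[N:2]1)[C@H:7](C(F)(F)F)[C@H:3]2[N+](=O)[O-]`, a cage in which C1 and C5 are joined by three bridges of two atoms each: N2 and N11, N10 and C4, C3 and C7. C1 carries the methyl group and no hydrogen, and C5 keeps its hydrogen. The nitro group stays on C3, next to C1, and the trifluoromethyl group stays on C7, next to C5. The configuration is drawn as defined at C1, C3, C5 and C7.

How far a bond has come means the share that it has made of its change in Wiberg bond order between the path's two ends; energies are electronic, at B3LYP-D3(BJ)/def2-SVP, in the gas phase, counted from the complex of the two partners. 22.1 kcal/mol up to the saddle point, -9.6 kcal/mol from end to end of the path. The saddle point has C1-C3 at 2.25 Å (bond order 0.32) and C5-C7 at 2.04 Å (bond order 0.45). The 210 steps of its class, computed alike, have a median of 42% for how far the two forming bonds have come at the saddle point, and eight of ten lie between 39% and 44%; here it is 41% on the mean: this step lies inside that span. These steps split at their median reaction energy, -7.0 kcal/mol: the more downhill half has its saddle points at a median of 41%, the other half at 43%: in this class the bonds have come less far at the saddle points of the more downhill steps; this step is of the more downhill half. Its class beside two others computed alike, in the order of their median reaction energies; each gives that median and the median of how far the bonds have come at the saddle points: a Diels-Alder reaction, 3,848 steps: -34.9 kcal/mol, 35%; a [3,3]-sigmatropic rearrangement of an allylic imidate to an amide (the Overman type), 90 steps: -19.1 kcal/mol, 45%; this step's class, 210 steps: -7.0 kcal/mol, 42%. Within 3 points of the median of this step's class: there lie eight of ten or more of its steps, and so much a next step of the class has to allow for; less far the more downhill that next step is. For steps of this kind the more reliable ωB97M-V/def2-TZVP puts the reaction energy about 6 kcal/mol lower than B3LYP-D3(BJ)/def2-SVP does, which would make it about -16 kcal/mol for this step. At ωB97M-V/def2-TZVP the median reaction energy for this step's class would be about -13 kcal/mol in place of -7.0 kcal/mol.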